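`C[C:5](=O)[O:7]/[CH:2]=[N:4]/Cc1ccccc1`

The bond N4-C5 has to be made and the bond O7-C5 has to be broken in `C[C:5](=O)[O:7]/[CH:2]=[N:4]/Cc1ccccc1>>C[C:5](=O)[N:4](Cc1ccccc1)[CH:2]=[O:7]`: what does this step consist of, and what does its barrier tell about a next step of its class?

The step drawn here, read from left to right, is a Mumm rearrangement.

The reactant, `C[C:5](=O)[O:7]/[CH:2]=[N:4]/Cc1ccccc1`, is a neutral molecule with no formal charge on any atom. O7 links two carbons, C5 and C2. C5 is the carbonyl carbon of an acetyl group, so it bears a methyl group and a doubly bonded oxygen, and neither of these is among the atoms that change their bonds. C2 bears one hydrogen and is joined by a double bond to N4. N4 bears a benzyl group through its methylene carbon and has no bond to C5 in the reactant. The four reacting atoms thus stand in a chain, N4, C2, O7, C5, and the acetyl group sits at one end of it, on O7, with N4 at the other end. The step carries the acetyl group from O7 to N4. No hydrogen changes its place, and the phenyl ring of six carbons stays untouched.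

In the product, `C[C:5](=O)[N:4]([CH:2]=[O:7])Cc1ccccc1`, N4-C5 is the new bond, and N4 bears three carbon substituents: the acetyl group, the benzyl group and C2. C2-O7 rises to a double bond and C2-N4 drops to a single bond, so C2 and O7 now form a formyl group, with C2 still holding its hydrogen.

Counted from the reactant at its lowest located minimum: electronic energies, gas phase, geometries from B3LYP-D3(BJ)/def2-SVP throughout. This step's barrier reads 25.8 kcal/mol at B3LYP/def2-SVP and 22.7 kcal/mol at B3LYP-D3(BJ)/def2-SVP, a move by -3.1 kcal/mol. The 110 steps of its class computed alike show -1.0 kcal/mol in the median for that change, eight of ten between -2.0 kcal/mol and +0.3 kcal/mol: this step lies under the lower end of that span. Add the class's median to a barrier at B3LYP/def2-SVP: in eight of ten or more of these steps the sum lay within 1.3 kcal/mol of the barrier at B3LYP-D3(BJ)/def2-SVP; on a next step of the class allow for as much. For this step the sum is 24.8 kcal/mol and the barrier at B3LYP-D3(BJ)/def2-SVP 22.7 kcal/mol: 2.1 kcal/mol apart, outside the allowance; without the median added the miss is 3.1 kcal/mol; this step is itself among the 110 steps counted.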